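`CCO[C:5]1=[CH:8][CH:9]=[CH:3][C@@H:4]1[Si:1](C)(C)C`

Start with the groups. C4 carries the trimethylsilyl group and a hydrogen, and its neighbour C5 carries the ethoxy group. The ring as drawn has five carbon atoms, and you can see two double bonds in it, C5-C8 and C9-C3. Here is the reaction as drawn: `CCO[C:5]1=[CH:8][CH:9]=[CH:3][C@@H:4]1[Si:1](C)(C)C>>CCO[C@@:5]1([Si:1](C)(C)C)[CH:8]=[CH:9][CH:3]=[CH:4]1`.

What has to change? Read the two sides against each other. Silicon leaves C4 for C5, so the new bond Si1-C5 forms and Si1-C4 breaks. Inside the ring, C5-C8 drops to a single bond and C9-C3 drops to a single bond, while C4-C3 rises to a double bond and C8-C9 rises to a double bond. On the right, C5 carries the silyl group and the ethoxy group, and C4 has its hydrogen alone.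

The step drawn here, read from left to right, is a [1,5]-sigmatropic shift of a silyl group around a cyclopentadiene ring.

So what do you want to know? How high is the barrier, what does the reaction energy come to, and how far do these numbers differ from level to level? The saddle point and the minima on both sides were optimised at B3LYP-D3(BJ)/def2-SVP. Every other level you meet here is a single point on those geometries. Barriers are counted from the reactant at its lowest located minimum; unless something else is named they are given in electronic energy, in the gas phase, at B3LYP-D3(BJ)/def2-SVP.

Begin with the geometry's own level. The calculation gives a barrier of 22.7 kcal/mol in electronic energy above the reactant at its lowest located minimum at B3LYP-D3(BJ)/def2-SVP in the gas phase. Beside it stands a reaction energy in electronic energy between the separate, relaxed molecules of the two sides at B3LYP-D3(BJ)/def2-SVP in the gas phase that comes to 11.7 kcal/mol.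

Now take the other levels one at a time, and keep your eye on the name of each. What do you get from B3LYP/6-31G(d)? On those structures the saddle point comes out with a barrier of 24.2 kcal/mol in electronic energy above the reactant at its lowest located minimum at B3LYP/6-31G(d)//B3LYP-D3(BJ)/def2-SVP in the gas phase. For the two sides you have a reaction energy in electronic energy between the separate, relaxed molecules of the two sides at B3LYP/6-31G(d)//B3LYP-D3(BJ)/def2-SVP in the gas phase that comes to 13.0 kcal/mol. Set against B3LYP-D3(BJ)/def2-SVP, B3LYP/6-31G(d)//B3LYP-D3(BJ)/def2-SVP raises the barrier, counted from the reactant at its lowest located minimum, by 1.5 kcal/mol, both in electronic energy in the gas phase.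

Change the basis set and look at B3LYP/def2-SVP. Here the step has a barrier of 24.5 kcal/mol in electronic energy above the reactant at its lowest located minimum at B3LYP/def2-SVP//B3LYP-D3(BJ)/def2-SVP in the gas phase. Its two sides come with a reaction energy in electronic energy between the separate, relaxed molecules of the two sides at B3LYP/def2-SVP//B3LYP-D3(BJ)/def2-SVP in the gas phase that comes to 13.9 kcal/mol. Set against B3LYP-D3(BJ)/def2-SVP, B3LYP/def2-SVP//B3LYP-D3(BJ)/def2-SVP raises the barrier, counted from the reactant at its lowest located minimum, by 1.8 kcal/mol, both in electronic energy in the gas phase.

And B3LYP-D3(BJ)/def2-TZVP? This one assigns the shift a barrier of 22.9 kcal/mol in electronic energy above the reactant at its lowest located minimum at B3LYP-D3(BJ)/def2-TZVP//B3LYP-D3(BJ)/def2-SVP in the gas phase. The two sides stand at a reaction energy in electronic energy between the separate, relaxed molecules of the two sides at B3LYP-D3(BJ)/def2-TZVP//B3LYP-D3(BJ)/def2-SVP in the gas phase that comes to 11.8 kcal/mol. Set against B3LYP-D3(BJ)/def2-SVP, B3LYP-D3(BJ)/def2-TZVP//B3LYP-D3(BJ)/def2-SVP moves the barrier, counted from the reactant at its lowest located minimum, by 0.2 kcal/mol, which counts as about the same, both in electronic energy in the gas phase.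

One name remains, ωB97M-V/def2-TZVP. For the silyl shift it yields a barrier of 21.4 kcal/mol in electronic energy above the reactant at its lowest located minimum at ωB97M-V/def2-TZVP//B3LYP-D3(BJ)/def2-SVP in the gas phase. The step then has a reaction energy in electronic energy between the separate, relaxed molecules of the two sides at ωB97M-V/def2-TZVP//B3LYP-D3(BJ)/def2-SVP in the gas phase that comes to 11.5 kcal/mol. Set against B3LYP-D3(BJ)/def2-SVP, ωB97M-V/def2-TZVP//B3LYP-D3(BJ)/def2-SVP lowers the barrier, counted from the reactant at its lowest located minimum, by 1.3 kcal/mol, both in electronic energy in the gas phase.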